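Which bonds have to be made and broken in this step, `CS(=O)(=O)[C-:7]([N+:3](C)=[CH2:1])[C:6](C1CC1)=[O:5]>>CS(=O)(=O)[C:7]1=[C:6](C2CC2)[O:5][CH2:1][N:3]1C`?

As drawn, from left to right, this step is a ring closure of an acyl azomethine ylide to a 4-oxazoline.

One bond has to be made, C1-O5, and none has to be broken. This new bond joins the carbonyl oxygen O5 to the methylene end C1. N3-C1 drops to a single bond, and C6-O5 drops to a single bond as well. C7-C6 rises to a double bond.

Now look at the reactant. It is an open chain with a positive formal charge on N3 and a negative formal charge on C7. N3 carries a methyl group and is bonded to C7 and, by a double bond, to C1, which has two hydrogens. C7 carries the methylsulfonyl group and is bonded to C6. C6 carries the cyclopropyl group. The product has no formal charges, and its new five-membered ring contains one nitrogen, one oxygen and three carbons.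

A barrier is counted from the reactant at its lowest located minimum; all barriers rest on electronic energies from B3LYP-D3(BJ)/def2-SVP; nothing was optimised in a solvent model: the gas-phase geometries are kept, and the energy in such a model is computed on them as they are. From the gas phase to a conductor-like polarizable continuum model of toluene this step's barrier goes from 3.3 kcal/mol to 4.0 kcal/mol, and the shift is +0.7 kcal/mol. In the class as counted, 43 steps, eight of ten shifts lie from +0.2 kcal/mol to +1.0 kcal/mol, around a median of +0.6 kcal/mol; this step, itself counted, lies within that span. For a further step that belongs to this class, to get the barrier in the conductor-like model of toluene, add 0.6 kcal/mol to the one in the gas phase; the margin that goes with the estimate is 0.4 kcal/mol, the span's greatest distance from the median; that margin is on the change of medium alone; more than half of the median shift is margin here (0.4 kcal/mol of 0.6 kcal/mol): the direction carries to a further step, the size much less so. With this step's own numbers the rule reads 3.3 kcal/mol plus 0.6 kcal/mol, or 3.9 kcal/mol; the barrier computed in the conductor-like model of toluene is 4.0 kcal/mol, so that 0.1 kcal/mol lies between the two, inside the margin; the barrier in the gas phase, left as it is, lies 0.7 kcal/mol from the value computed in the conductor-like model of toluene.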